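`O=[C:5]1[CH2:8]/[C:3](=C\OC(F)(F)F)[O:7]1`

The bonds that have to be made and broken run among four labelled atoms, C3, C5, C8 and O7, in `O=[C:5]1[CH2:8]/[C:3](=C\OC(F)(F)F)[O:7]1>>O=[C:5]=[CH2:8].FC(F)(F)OC=[C:3]=[O:7]`. As drawn, from left to right, this step is a [2+2] cycloreversion of a 4-alkylidene beta-lactone to two ketenes. The reactant is a four-membered ring of C5, C8, C3 and O7. C5 is a carbonyl carbon: it carries an exocyclic oxygen by a double bond and is joined to the ring oxygen O7, so the ring is a cyclic ester. C8 is a methylene group between C5 and C3, with two hydrogens and no other substituent. C3 is joined to O7 and C8 and carries, outside the ring, a double bond to a carbon that bears one hydrogen and a trifluoromethoxy group, attached through its oxygen. O7 has no substituent beyond its two ring bonds. Of the four ring bonds, two are lost and two remain. C8-C3 breaks, which detaches the methylene end from the alkylidene carbon. C5-O7 breaks, which parts the carbonyl carbon from the ring oxygen. These two bonds share no atom, so the ring separates into two fragments of two ring atoms each: C5 with C8, and C3 with O7. No new bond joins atoms that were apart in the reactant; the two remaining ring bonds change order. C8-C5 rises to a double bond, and C5 now bears two double bonds, one to C8 and one to its carbonyl oxygen, in the parent ketene `C=C=O`. O7-C3 rises to a double bond, and C3 now bears two double bonds, one to O7 and one to the exocyclic carbon, which keeps its hydrogen and its trifluoromethoxy group, in the other ketene `O=C=COC(F)(F)F`. Counted from the reactant at its lowest located minimum; in this class one molecule passes through the saddle point; all at B3LYP-D3(BJ)/def2-SVP, geometries and harmonic frequencies too, as an ideal gas at 298.15 K and 1 atm. A Gibbs free energy of activation adds to the electronic barrier the changes in zero-point energy, thermal enthalpy and, times minus the temperature, entropy. In electronic energy 44.1 kcal/mol, in free energy 41.4 kcal/mol: this reaction's correction comes to -2.7 kcal/mol. One molecule keeps its translation and nearly all its rotation: the entropy term alone comes to -0.2 kcal/mol. 55 reactions of the class are counted: their median correction is -3.2 kcal/mol, and four of five run from -3.7 kcal/mol to -2.8 kcal/mol; here it lies over that range. A margin of 0.5 kcal/mol around the electronic barrier less 3.2 kcal/mol took in at least four in five of these reactions: keep it for a further reaction. Here: 44.1 kcal/mol less 3.2 kcal/mol leaves 40.9 kcal/mol, against 41.4 kcal/mol computed: 0.5 kcal/mol apart, inside the margin; the margin is the longer of that range's two sides from the median, so a reaction beyond the end nearer the median can still lie inside it.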